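`FC(F)(F)[C:9]#[N+:5][O-:1].C/[CH:3]=[CH:8]\CO`

Two bonds form in this reaction, C9-C8 and O1-C3, while C9-N5 drops to a double bond and C8-C3 drops to a single bond. The whole change is written as `FC(F)(F)[C:9]#[N+:5][O-:1].C/[CH:3]=[CH:8]\CO>>C[C@H:3]1[O:1][N:5]=[C:9](C(F)(F)F)[C@H:8]1CO`. One reactant, `FC(F)(F)[C:9]#[N+:5][O-:1]`, is a small neutral molecule whose chain runs from the trifluoromethyl group through C9 and N5 to O1. Formal charges are drawn on two atoms of that chain: a positive charge on N5 and a negative charge on O1. C9 carries no hydrogen, and the trifluoromethyl group is its only substituent. The other reactant, `C/[CH:3]=[CH:8]\CO`, is an unsaturated alcohol with four carbon atoms. Its double bond lies between C3 and C8, and each of these two carbons bears one hydrogen. C3 carries a methyl group, and C8 carries a hydroxymethyl group. The double bond is drawn cis, with the methyl and hydroxymethyl groups on the same side of it. The product, `C[C@H:3]1[O:1][N:5]=[C:9](C(F)(F)F)[C@H:8]1CO`, is one molecule that contains every atom of both reactants. Its ring has five atoms, which run O1, N5, C9, C8, C3 and back to O1, so the ring holds an oxygen and a nitrogen side by side and three carbons. The trifluoromethyl group stays on C9, which is now a ring carbon between N5 and C8. The methyl group stays on C3, the ring carbon attached to O1. The hydroxymethyl group stays on C8, between C9 and C3, and its hydroxyl group is untouched. The product is drawn with no formal charges. C3 and C8 each still bear one hydrogen, and both are drawn as stereocentres.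

As drawn, this reaction is a 1,3-dipolar cycloaddition of a nitrile oxide to an alkene; a card of that class is counted over 43 such reactions that we have computed ourselves, each with a path that joins its two ends; all of them pair a nitrile oxide with a (Z)-1,2-disubstituted alkene, and vary in the group on the nitrile oxide's carbon and in the (Z) group across the double bond from the methyl group. A barrier counts from the separated molecules; all energies are electronic, at ωB97M-V/def2-TZVP//B3LYP-D3(BJ)/def2-SVP in the gas phase. The card's median barrier is 10.3 kcal/mol, and eight of ten of its barriers lie between 7.0 kcal/mol and 14.9 kcal/mol. As an estimate for a member left out, the median of the others has a mean absolute error of 2.7 kcal/mol; for 37% of the members it lies within two kcal/mol. Made without this reaction, the estimate is 10.3 kcal/mol. Computed for this reaction itself, the barrier is 9.9 kcal/mol. That lies inside the span of the card's middle eight tenths. At 0.4 kcal/mol too high, the estimate's miss is smaller than the card's mean error of 2.7 kcal/mol. At the saddle point, for C9-C8 eight of ten of the card's reactions have 2.18 Å to 2.34 Å, the card estimates 2.24 Å, and the calculation gives 2.26 Å; for O1-C3 eight of ten of the card's reactions have 2.32 Å to 2.65 Å, the card estimates 2.47 Å, and the calculation gives 2.49 Å. By how far its bonds have changed, this is an early transition state.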